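Which bonds have to be made and broken in `CO[C@:10]12[CH:5]=[CH:6][C@H:4]([CH2:3][CH2:1]1)[C:2](C#N)=[C:7]2C#N>>CO[c:10]1[cH:5][cH:6][cH:4][c:2](C#N)[c:7]1C#N.[CH2:3]=[CH2:1]`? As drawn, from left to right, this step is a retro-Diels-Alder loss of an alkene from a bicyclooctadiene to an arene. The two bonds that break are C10-C1 and C4-C3. No bond joins two atoms that stand apart in the reactant.

What is the reactant? In `CO[C@:10]12[CH:5]=[CH:6][C@H:4]([CH2:3][CH2:1]1)[C:2](C#N)=[C:7]2C#N`, C10 and C4 are the two bridgehead carbons of a bicycle. Three bridges of two carbons each link them: C5 and C6 with a double bond between them, C7 and C2 with a double bond between them, and C1 and C3 with a single bond between them.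

What sits at the reacting atoms? C10 carries a methoxy group and C4 a hydrogen. C1 and C3 are methylene carbons. C7, next to C10, and C2, next to C4, each carry a cyano group.

What stands on the product side? One product is the arene `CO[c:10]1[cH:5][cH:6][cH:4][c:2](C#N)[c:7]1C#N`, whose six-membered ring holds C10, C4 and both unsaturated bridges. C10-C5, C10-C7, C6-C4 and C4-C2 gain double-bond character there. The other product is ethene, `[CH2:3]=[CH2:1]`, in which C3-C1 rises to a double bond.

Reaction energies are differences between the separate, relaxed molecules of the two sides; the two levels differ in how the energy is computed, not in the structures: the geometries are those of B3LYP-D3(BJ)/def2-SVP; the comparison is of electronic energies in the gas phase. This step's reaction energy is -1.0 kcal/mol at M06-2X/def2-TZVP and 2.2 kcal/mol at ωB97M-V/def2-TZVP; the shift is +3.2 kcal/mol; the two levels give the reaction energy opposite signs. Over 174 counted steps of this class, the median shift is +3.3 kcal/mol, with eight of ten between +2.9 kcal/mol and +3.8 kcal/mol; this step is among those counted and lies inside that span. On a further step of the class, add 3.3 kcal/mol to the value at M06-2X/def2-TZVP, and the result estimates that step's reaction energy at ωB97M-V/def2-TZVP, allowing 0.5 kcal/mol, as far as that span reaches from the median; that margin is on the change of level alone. For this step the rule yields -1.0 kcal/mol plus 3.3 kcal/mol, that is 2.3 kcal/mol, against 2.2 kcal/mol at ωB97M-V/def2-TZVP; the difference, 0.1 kcal/mol, is inside the margin; taken over unchanged, the value at M06-2X/def2-TZVP would lie 3.2 kcal/mol from the one at ωB97M-V/def2-TZVP.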